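How far does the barrier of this step move between two kinds of calculation, and what do I allow for on a next step like it?

Begin with the groups at the reacting atoms, in the reaction as drawn: `C=CC[N+:6](=[CH2:9])[O-:7].O=[N+]([O-])[CH:4]=[CH2:2]>>C=CC[N:6]1[CH2:9][CH2:2][C@H:4]([N+](=O)[O-])[O:7]1`. The step drawn here, read from left to right, is a 1,3-dipolar cycloaddition of a nitrone to an alkene. The nitrone is `C=CC[N+:6](=[CH2:9])[O-:7]`. Its nitrogen, N6, carries a positive formal charge. N6 is joined by a double bond to the methylene carbon C9, by a single bond to O7, which carries the negative formal charge, and by a single bond to an allyl group. The double bond of the allyl group bears no label and stands unchanged in the product. The alkene is `[CH2:2]=[CH:4][N+](=O)[O-]`, nitroethene. Its double bond joins C4 and C2. C4 bears the nitro group and one hydrogen, and C2 is a methylene end with two hydrogens. The nitro group stands on a reacting atom, and its nitrogen carries a positive formal charge and one of its oxygens a negative one. The nitrone offers C9 and O7 as its two ends, with N6 between them. Two bonds form: C9-C2 joins the two methylene carbons, and O7-C4 joins the nitrone's oxygen to the carbon bearing the nitro group. C9-N6 drops to a single bond, and C2-C4 drops to a single bond. At the saddle point the reacting atoms form a ring of five atoms, and the transition state is exo. The product `C=CC[N:6]1[CH2:9][CH2:2][C@H:4]([N+](=O)[O-])[O:7]1` has a new ring of five atoms, in which N6 is neutral and keeps the allyl group, and C4 bears the nitro group, one hydrogen and O7 in a drawn configuration.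

Geometries from B3LYP-D3(BJ)/def2-SVP; on them electronic energies in the gas phase, barriers from the complex of the two partners. The barriers here count from the complex to which the two molecules first bind: at B3LYP-D3(BJ)/def2-SVP it lies 8.4 kcal/mol below them, and from them the barrier would read -0.5 kcal/mol, a negative number. The depth of the complex is no sharp number here: in a double-zeta basis close partners borrow each other's basis functions, and that lowers both the complex and the transition state by a few kcal/mol against the separated molecules. At B3LYP-D3(BJ)/def2-SVP this step's barrier is 7.9 kcal/mol, at ωB97M-V/def2-TZVP 11.4 kcal/mol: a move by +3.5 kcal/mol. Eight of ten of the 386 steps of its class computed alike show a move between +1.4 kcal/mol and +4.1 kcal/mol, with a median of +2.8 kcal/mol: this step lies inside that span. In eight of ten or more of these steps the class's median, added to the barrier at B3LYP-D3(BJ)/def2-SVP, gave the barrier at ωB97M-V/def2-TZVP to within 1.4 kcal/mol: on a next step of the class computed alike allow for that much. For this step the sum is 10.7 kcal/mol and the barrier at ωB97M-V/def2-TZVP 11.4 kcal/mol: 0.7 kcal/mol apart, within the allowance; with nothing added the two barriers lie 3.5 kcal/mol apart; this step is one of the 386 steps counted.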